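Which bonds have to be made and broken in `C[C:4](=O)[C@:3]1(C)[CH:6]=[CH:5][C:7](C(F)(F)F)=[CH:2]1>>C[C:4](=O)[C@H:6]1[C:3](C)=[CH:2][C:7](C(F)(F)F)=[CH:5]1`? C4-C6 forms and C4-C3 breaks. No other bond is made or broken anywhere in the molecule, and the ring keeps all of its atoms.

What is the reactant? `C[C:4](=O)[C@:3]1(C)[CH:6]=[CH:5][C:7](C(F)(F)F)=[CH:2]1` has a ring of five carbons, which runs C3, C6, C5, C7, C2 and back to C3. Two double bonds lie in this ring, C6-C5 and C7-C2. C3 is the one ring atom without a double bond. It is a stereocentre and carries a methyl group and an acetyl group, and the carbonyl carbon of that acetyl group is C4.

What is the product? `C[C:4](=O)[C@@H:6]1[CH:5]=[C:7](C(F)(F)F)[CH:2]=[C:3]1C` has the same ring of five carbons, but its one ring atom without a double bond is now C6. C6 is a stereocentre and carries a hydrogen and the acetyl group. C3 keeps its methyl group and now stands in a ring double bond.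

As drawn, from left to right, this step is a [1,5]-sigmatropic shift of an acyl group around a cyclopentadiene ring.

What happens to the ring bonds? C3-C2 rises to a double bond, and so does C5-C7. C6-C5 drops to a single bond, and so does C7-C2. The drawn double bonds of the ring thus change places while C4 passes between C3 and C6, which are direct neighbours in the ring. The bond that joins these two ring atoms stays a single bond on both sides of the arrow.

What sits on the reacting atoms? C4 carries its methyl group and its oxygen on both sides, and its double bond to that oxygen stays in place. C3 carries a methyl group, and C6 a hydrogen. C2, the ring neighbour of C3, carries a hydrogen, and so does C5, the ring neighbour of C6. The trifluoromethyl group stands on C7, which is bonded to C2 and C5 and lies opposite the pair C3 and C6.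

How far have the bonds come at the saddle point of this step, and where does that stand among the steps of its class?

At B3LYP-D3(BJ)/def2-SVP in the gas phase: electronic energies, counted from the minimum at the reactant end of the path; a bond's progress is the share made of its change in Wiberg bond order between the path's two ends. 17.4 kcal/mol is the barrier, -3.0 kcal/mol the reaction energy. At the saddle point C4-C6 measures 1.95 Å (bond order 0.39) and C4-C3 measures 1.95 Å (bond order 0.40). There the two forming and breaking bonds have come 49% of their way on the mean; in its class, 97 steps computed alike, the median is 50% and eight of ten lie between 48% and 52%: this step lies at the lower edge of that span, within a point of its end. Halved at the median of their reaction energies, -1.7 kcal/mol, these steps show a median of 49% at the saddle points of the half with the lower reaction energies and of 50% in the other half: within a point of each other: in this class the two halves do not part; this step is of the half with the lower reaction energies. Beside two other classes computed alike, from the most downhill on, each with its median reaction energy and the median of how far the bonds have come at its saddle points: 357 steps of the kind a 1,3-dipolar cycloaddition of a nitrile sulfide to an alkyne: -75.0 kcal/mol, 18%; 124 steps of the kind a transfer of two hydrogens from formic acid to a carbonyl group, drawn as one step: -17.4 kcal/mol, 42%; this step's own class, 97 steps: -1.7 kcal/mol, 50%. Within 2 points of the median of this step's class: there lie eight of ten or more of its steps, and so much a next step of the class has to allow for.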